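Student: How high is the barrier when this small ring opens, and how far does that number differ from one level of theory to another?

Tutor: Let us begin with the drawing, `Brc1ccc([C@@H:5]2[CH2:6][CH:2]=[N:9]2)cc1>>Brc1ccc(/[CH:5]=[N:9]\[CH:2]=[CH2:6])cc1`. The reactant holds a ring of four atoms, three carbons and one nitrogen. C5 carries a para-bromophenyl group and one hydrogen, and it is bound to N9 and to C6. C6 is a methylene group between C5 and C2. C2 carries one hydrogen and stands next to N9, to which it has a double bond. No hydrogen moves: C5 and C2 keep one each, and C6 keeps two. The bromine stays where it is on the aryl ring.

On the right the ring is gone, and an open chain runs from the aryl ring through C5, N9 and C2 to C6. Compare the two sides bond by bond. C6-C5 breaks. C2-N9 drops to a single bond. N9-C5 rises to a double bond, and C6-C2 rises to a double bond as well. As drawn, from left to right, this step is a four-electron ring opening of a 1-azetine.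

Two questions are open now. How high is the barrier to this change? And how far does its value differ between levels? The saddle point and the minima on both sides were optimised at B3LYP-D3(BJ)/def2-SVP, and every other level is a single point on those structures. The level is B3LYP-D3(BJ)/def2-SVP in the gas phase and the energies are given in electronic energy, unless something else is named; a barrier is counted from the reactant at its lowest located minimum.

Take the shifts before the barriers. Begin with the level of the structures themselves, whose dispersion term has a shift of its own. At B3LYP-D3(BJ)/def2-SVP, in electronic energy, the D3(BJ) dispersion term moves the barrier, counted from the reactant at its lowest located minimum, by 0.7 kcal/mol, which counts as about the same. The next level changes functional and basis set at once. Set against B3LYP-D3(BJ)/def2-SVP, ωB97M-V/def2-TZVP//B3LYP-D3(BJ)/def2-SVP raises the barrier, counted from the reactant at its lowest located minimum, by 4.7 kcal/mol, both in electronic energy in the gas phase. Two levels remain, which share one functional and differ in basis set. Take them in turn. Set against B3LYP-D3(BJ)/def2-SVP, ωB97X-D/def2-SVP//B3LYP-D3(BJ)/def2-SVP raises the barrier, counted from the reactant at its lowest located minimum, by 6.6 kcal/mol, both in electronic energy in the gas phase. Then, set against B3LYP-D3(BJ)/def2-SVP, ωB97X-D/def2-TZVP//B3LYP-D3(BJ)/def2-SVP raises the barrier, counted from the reactant at its lowest located minimum, by 5.4 kcal/mol, both in electronic energy in the gas phase.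

And the barriers themselves, level by level? Keeping the structures of the saddle point and of the minima on both sides as B3LYP-D3(BJ)/def2-SVP gave them, the barrier in electronic energy above the reactant at its lowest located minimum in the gas phase is 34.5 kcal/mol at B3LYP-D3(BJ)/def2-SVP, 35.1 kcal/mol at B3LYP/def2-SVP, 39.2 kcal/mol at ωB97M-V/def2-TZVP, 41.0 kcal/mol at ωB97X-D/def2-SVP and 39.9 kcal/mol at ωB97X-D/def2-TZVP.

How do the two ends of the step lie against each other at these same levels? The opening of the ring comes with a reaction energy in electronic energy between the separate, relaxed molecules of the two sides at B3LYP-D3(BJ)/def2-SVP in the gas phase that comes to -8.9 kcal/mol. Beside that stands a reaction energy in electronic energy between the separate, relaxed molecules of the two sides at B3LYP/def2-SVP//B3LYP-D3(BJ)/def2-SVP in the gas phase that comes to -9.0 kcal/mol. Next comes a reaction energy in electronic energy between the separate, relaxed molecules of the two sides at ωB97M-V/def2-TZVP//B3LYP-D3(BJ)/def2-SVP in the gas phase that comes to -2.9 kcal/mol. The pair that remains is a reaction energy in electronic energy between the separate, relaxed molecules of the two sides at ωB97X-D/def2-SVP//B3LYP-D3(BJ)/def2-SVP in the gas phase that comes to -2.1 kcal/mol and a reaction energy in electronic energy between the separate, relaxed molecules of the two sides at ωB97X-D/def2-TZVP//B3LYP-D3(BJ)/def2-SVP in the gas phase that comes to -3.5 kcal/mol.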